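How high is the barrier when a cyclohexyl radical meets the methylene end of this alkene?

The step as drawn is `c1(c(Cl)cc(Cl)cc1)[C@@H]([C:4](C(c1ccc(cc1)OC)=O)=[CH2:9])O.C1[CH:8]CCCC1>>[CH2:9]([C:4](C(=O)c1ccc(cc1)OC)[C@@H](O)c1c(cc(Cl)cc1)Cl)[CH:8]1CCCCC1`.

What happens here is an attack of a carbon radical at the methylene end of an alkene that bears a carbonyl group.

Which bonds have to change? One bond forms, C9-C8, and joins the methylene carbon C9 to the radical carbon C8. C9-C4, the double bond of the substrate, falls to a single bond. In the product, C4 is the radical carbon.

Which groups sit on the reacting atoms? C4 bears the carbonyl group, which is joined to a benzene ring with a methoxy group, and a carbon with a hydroxyl group and a dichlorinated benzene ring. C9 carries two hydrogens. C8 carries one hydrogen and belongs to the six-membered ring.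

How far apart do the reacting atoms stand at the transition state? The computation yields a C9-C8 length of 2.36 Å at the saddle point, beside C9-C4 at 1.35 Å in the transition state.

What scale do the two flanking structures give for these lengths? On the reactant side the optimised structure shows a C9-C4 distance of 1.33 Å in the path's first minimum. On the product side the new bond shows C9-C8 measuring 1.55 Å at the end of the path, beside C9-C4 of length 1.48 Å at the end of the path.

Now the energies. For all of them, gas-phase free energy (298 K, 1 atm, Grimme's treatment of low modes) is meant, counted from the complex of both partners. The energies and coordinates are those of the neural network potential OrbMol v2.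

So how high is the climb? The addition faces a 5.6 kcal/mol barrier. A single conformer and arrangement of the partners was followed, and a lower one is not ruled out.

And where does the step finish? The two sides differ by a -23.9 kcal/mol reaction energy, from start to end of the path. The potential aims to copy ωB97M-V/def2-TZVPD.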